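Which bonds have to be made and broken in `CCOC(=O)/[C:3]([CH:8]=[CH2:2])=[CH:1]/[CH:5]=[C:9]=O>>CCOC(=O)[C:3]1=[CH:8][CH2:2][C:9](=O)[CH:5]=[CH:1]1`? Start with the one that is new: C9-C2 forms. What breaks? Every atom of the reactant stands in the product, and no bond is lost outright. What you give up is double-bond character. C8-C2 drops to a single bond. C1-C3 and C9-C5 drop to single bonds as well. In the other direction, C3-C8 and C5-C1 each rise to a double bond.

Now read the chain atom by atom, as you would at the board. How are the carbons joined in the reactant? C2 is the methylene end of the vinyl group, and C8 is the other carbon of that group, tied to C3. C3 carries the ester group and is double-bonded to C1, C1 is tied to C5, and C5 is double-bonded to C9, the ketene carbon that holds the oxygen. So you have three carbon-carbon double bonds in a row, joined by single bonds, with C2 at one end and C9 at the other.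

What happens when those two ends meet? The chain bites its own tail, and a ring closes. Count the product ring: C3, C8, C2, C9, C5 and C1 make six members. What has become of each atom? C2 keeps its two hydrogens and is now a ring methylene between C8 and C9. C9 had two neighbours, C5 and the oxygen; now it has three, and it is a ring ketone carbon. C3 still carries the ester group, now double-bonded to C8, and C5 is double-bonded to C1. The carbon-oxygen double bond at C9 stands in both drawings, and the ester group is drawn the same on both sides. You count three carbon-carbon double bonds in the reactant, and two in the product beside the new single bond.

How high is the pass between these two structures?

Each number in a solvent rests on single points at the gas-phase geometries, in electronic energy at B3LYP-D3(BJ)/def2-SVP, and is set against the gas phase; the barrier is counted from the minimum at the reactant end of the path; up to 0.5 kcal/mol counts as about the same. The calculation finds a barrier of 5.5 kcal/mol in the gas phase. The conductor-like model raises the barrier by 0.2 kcal/mol in acetonitrile and raises it by 0.1 kcal/mol in toluene: both count as about the same as in the gas phase. SMD leaves the barrier unchanged to the tenth of a kcal/mol in acetonitrile and lowers it by 0.3 kcal/mol in toluene: both count as about the same as in the gas phase. The conductor-like model and SMD lie within 0.5 kcal/mol of each other in the barrier, for each solvent. By charge is meant the IAO charge. The labelled atoms are the chain carbons C2, C8, C3, C1, C5 and C9, and at them C9-C2 forms, C8-C2, C1-C3 and C9-C5 each drop to a single bond, and C3-C8 and C5-C1 each rise to a double bond. Signs aside, the labelled atoms bear 0.11 e less charge at the transition state than at the reactant end of the path. Take 100 steps computed alike whose labelled atoms bear over 0.10 e less charge, signs aside, at the transition state: acetonitrile in the conductor-like model lowers the barrier in 31 of them, leaves it about the same in 35 and raises it in 34; this step is among the 35 with about the same barrier; in SMD acetonitrile leaves this step's barrier about the same.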